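`C=[C:5](/[C:8](N)=[CH:6]\[NH2:1])[CH2:9]O`

C9 carries a hydroxyl group and is bonded to C5. C5 also bears a terminal methylene group and is joined to C8. C8 bears an amino group and is double-bonded to C6, and C6 carries N1, a second amino group, with H1 as one of its hydrogens. So H1 and C9 stand at the two ends of a chain that runs N1, C6, C8, C5, C9. The step as drawn is `C=[C:5](/[C:8](N)=[CH:6]\[NH2:1])[CH2:9]O>>O[CH3:9].[H]/[N:1]=[CH:6]/[C:8](N)=[C:5]=C`.

What has to change between the two sides? H1 moves from N1 to C9: C9-H1 forms, N1-H1 breaks, C9-C5 breaks, and methanol leaves. N1-C6 rises to a double bond, C8-C6 drops to a single bond, and C8-C5 rises to a double bond, which leaves C5 with two double bonds. At the saddle point the reacting atoms form a ring of six atoms: H1, N1, C6, C8, C5 and C9.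

The saddle point and the minima on both sides were optimised at B3LYP-D3(BJ)/def2-SVP in the gas phase; every other level here is a single point on those geometries. Two questions stay open. How high is the barrier at the level of the geometry, and how far does that number differ at the other levels?

Start with the height of the barrier. Barriers are counted from the minimum at the reactant end of the path; unless something else is named they are given in electronic energy, in the gas phase, at B3LYP-D3(BJ)/def2-SVP. The calculation finds a 76.2 kcal/mol barrier in electronic energy above the minimum at the reactant end of the path at B3LYP-D3(BJ)/def2-SVP in the gas phase. For the step as a whole it has a reaction energy of 32.0 kcal/mol in electronic energy between the minima at the two ends of the path at B3LYP-D3(BJ)/def2-SVP in the gas phase.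

Which barrier comes from B3LYP/def2-SVP, the level whose name stands closest to that of the geometry's own? On those geometries the answer is a 77.2 kcal/mol barrier in electronic energy above the minimum at the reactant end of the path at B3LYP/def2-SVP//B3LYP-D3(BJ)/def2-SVP in the gas phase. In electronic energy in the gas phase, the change from B3LYP-D3(BJ)/def2-SVP to B3LYP/def2-SVP//B3LYP-D3(BJ)/def2-SVP moves the barrier, counted from the minimum at the reactant end of the path, by 1.0 kcal/mol, which counts as about the same. The step as a whole carries a reaction energy of 29.3 kcal/mol in electronic energy between the minima at the two ends of the path at B3LYP/def2-SVP//B3LYP-D3(BJ)/def2-SVP in the gas phase.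

What barrier stands at the next level, with another functional and another basis set? On the same geometries the calculation comes to an 82.2 kcal/mol barrier in electronic energy above the minimum at the reactant end of the path at M06-2X/def2-TZVP//B3LYP-D3(BJ)/def2-SVP in the gas phase. In electronic energy in the gas phase, the change from B3LYP-D3(BJ)/def2-SVP to M06-2X/def2-TZVP//B3LYP-D3(BJ)/def2-SVP raises the barrier, counted from the minimum at the reactant end of the path, by 6.0 kcal/mol. For the step as a whole there is a reaction energy of 33.1 kcal/mol in electronic energy between the minima at the two ends of the path at M06-2X/def2-TZVP//B3LYP-D3(BJ)/def2-SVP in the gas phase.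

What does the last level give, with the basis set of the one before it and yet another functional? Once more on those geometries, the calculation arrives at an 83.1 kcal/mol barrier in electronic energy above the minimum at the reactant end of the path at ωB97M-V/def2-TZVP//B3LYP-D3(BJ)/def2-SVP in the gas phase. In electronic energy in the gas phase, the change from B3LYP-D3(BJ)/def2-SVP to ωB97M-V/def2-TZVP//B3LYP-D3(BJ)/def2-SVP raises the barrier, counted from the minimum at the reactant end of the path, by 6.9 kcal/mol. The step as a whole comes out with a reaction energy of 32.6 kcal/mol in electronic energy between the minima at the two ends of the path at ωB97M-V/def2-TZVP//B3LYP-D3(BJ)/def2-SVP in the gas phase.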